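How does this ring come apart, and how high is the climb on the way?

Let us begin with the drawing and see what sits where: `Fc1cc(F)cc([C:7]2=[C:8](Cl)[CH2:2][C:4](=[O:6])[CH2:1]2)c1>>[O+:6]#[C-:4].Fc1cc(F)cc([C:7]([C:8](Cl)=[CH2:2])=[CH2:1])c1`. The reactant is a five-membered ring with one double bond and one carbonyl group. In the labels, C7 and C8 are the two carbons of the ring's double bond. C7 carries the difluorophenyl group and C8 carries the chlorine. Each of these two carbons has a methylene neighbour in the ring: C1 is bonded to C7 and C2 is bonded to C8. Both methylene carbons are bonded to C4, the carbonyl carbon, and O6 is its oxygen. So the two substituents stand one bond away from the methylene carbons, and C4 carries nothing but the oxygen and its two ring neighbours.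

Now compare the two sides of the arrow. C2-C4 breaks and C1-C4 breaks. C4 leaves with O6 as carbon monoxide, drawn there with a triple bond. The four remaining carbons stay in a chain: C2-C8 rises to a double bond, C7-C1 rises to a double bond, and C8-C7 drops to a single bond. The two substituents stay on C7 and C8.

The step drawn here, read from left to right, is a cheletropic loss of carbon monoxide from a cyclic ketone to a diene.

What would one guess from the structures alone? One would expect the cost to come mainly from breaking two carbon-carbon single bonds. The forecaster reasoned that the new pi system and the strong triple bond of carbon monoxide would repay that cost only in part. It reasoned that the step would be uphill or near thermoneutral, so that the transition state should sit roughly midway along the path. The forecaster thought that the aryl group and the chlorine would perturb the barrier only slightly. The forecaster reasoned that these groups would still bias which bond lengthened sooner. C1 would gain radical-like character as C1-C4 stretched, and the forecaster mistakenly thought that this character would spread onto C7 and into the aryl ring, though C7 is the middle carbon of the allyl unit and such a radical spreads to C8 instead. On that premise, the chlorine on C8 would offer C2 less help. C1-C4 was therefore expected to change before C2-C4. The forecaster pictured a single transition state and one continuous descent to diene and carbon monoxide with no intermediate.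

Now to the calculation. Ahead of any energy, the terms: energies are given in electronic energy at B3LYP-D3(BJ)/def2-SVP in the gas phase, unless something else is named, and a barrier is counted from the minimum at the reactant end of the path. For the bonds, by bond order is meant the Wiberg bond order in the IAO basis, by charge the IAO charge.

Look at the ring bonds at C4, the two that must break, and at the energy beside them. 3% into the stretch of the path in which the bonds change, the electronic energy at B3LYP-D3(BJ)/def2-SVP in the gas phase stands at 20.7 kcal/mol above the minimum at the reactant end of the path; C2-C4 is 1.62 Å long (bond order 0.88), C1-C4 is 1.57 Å long (0.92).

Where does the climb reach its top? The transition state lies at 52% of the stretch of the path in which the bonds change. Look again at the same two bonds at that place. 52% into the stretch of the path in which the bonds change, the electronic energy at B3LYP-D3(BJ)/def2-SVP in the gas phase stands at 56.5 kcal/mol above the minimum at the reactant end of the path; C2-C4 is 2.16 Å long (bond order 0.38), C1-C4 is 2.08 Å long (0.43).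

The height of that saddle point comes out as a 56.5 kcal/mol barrier in electronic energy above the minimum at the reactant end of the path at B3LYP-D3(BJ)/def2-SVP in the gas phase. Beside it stands a 57.0 kcal/mol barrier in electronic energy above the minimum at the reactant end of the path at ωB97M-V/def2-TZVP//B3LYP-D3(BJ)/def2-SVP in the gas phase. For the height, the blind forecast of 47.0 kcal/mol for the barrier in electronic energy above the minimum at the reactant end of the path at B3LYP-D3(BJ)/def2-SVP in the gas phase was 9.5 kcal/mol too low. Turning to the place on the path, the blind forecast that the transition state would be central holds: judged by how far the bond changes have come, the transition state is central.

What of the sequence of the two breaking bonds? C2-C4 reaches half of its change at 45% of the stretch of the path in which the bonds change, and C1-C4 reaches half of its change at 48% of that stretch. At the transition state, C2-C4 and C1-C4 are about equally far along. The blind forecast that C1-C4 would change before C2-C4 along the path stays open: the calculation does not settle it.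

And the profile as a whole? The forecast that the path would run in one stage holds: the path runs in one stage.

Now go past the top and look once more at C2-C4 and C1-C4, along with the energy that stands beside them. 99% into the stretch of the path in which the bonds change, the electronic energy at B3LYP-D3(BJ)/def2-SVP in the gas phase stands at 39.8 kcal/mol above the minimum at the reactant end of the path; C2-C4 is 2.70 Å long (bond order 0.05), C1-C4 is 2.66 Å long (0.06). At 99% of that stretch the path is not yet at its end: the energy there lies 10.0 kcal/mol above the minimum at the product end of the path. The step as drawn comes with a reaction energy of 29.8 kcal/mol in electronic energy between the minima at the two ends of the path at B3LYP-D3(BJ)/def2-SVP in the gas phase. On the same geometries the more reliable ωB97M-V/def2-TZVP gives this step a reaction energy of +24.3 kcal/mol.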